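How high is the barrier of the step `c1cc(cc([C@H]2[C@@H](C(OCC)=O)[C@H]([C@H]3[C@@H]([C@@H]4[C@H](O3)OC(C)(C)O4)OC)[C@@H](C(=O)OC)[N:6]2CCC[CH2:1][Br:3])c1)[N+]([O-])=O>>C1C[N+:6]2([CH2:1]C1)[C@H]([C@@H](C(=O)OCC)[C@H]([C@H]1[C@H](OC)[C@@H]3[C@@H](OC(C)(C)O3)O1)[C@H]2C(=O)OC)c1cc([N+](=O)[O-])ccc1.[Br-:3]`, and how long are N6-C1 and C1-Br3 at its transition state?

The forecaster could see the structures, the two bonds that change, the level and the medium, and it could see no number of the calculation. The drawing shows a ring closure in which an amine drives out bromide from its own chain. N6 is a member of a five-membered ring and carries a chain of four carbons, with C1 at the tip of the chain bonded to Br3. N6-C1 forms and C1-Br3 breaks, so a second five-membered ring closes at N6, which bears a positive charge in the product.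

The forecaster reasoned that two neutral centres would become a separated ion pair in the gas phase. It expected a late and strongly polar transition state. The forecaster thought the five-membered closure would help the barrier. It also judged that N6 would be a poor nucleophile, since the carbon bearing the methyl ester group and the carbon bearing the nitrophenyl ring should both draw electron density from it. It expected a partial offset from the ester carbonyl groups and the polarisable aryl ring, which should help the developing positive charge. The forecaster concluded that the barrier should reflect the poor nucleophile, offset in part by these helps. It expected C1-Br3 to be stretched well beyond its normal length, since the leaving group should need substantial charge before it departs. It expected N6-C1 to be clearly longer than the final bond but well formed, since the transition state should be late.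

The source of energies and structures is a neural network potential named OrbMol v2. Unless stated, the numbers below belong to one setting: the zero is the path's first minimum, in gas-phase electronic energy.

For the height of the step, the computation returns a 30.4 kcal/mol barrier. The blind forecast of 26.0 kcal/mol for the barrier turned out 4.4 kcal/mol too low. The energy balance of the step is a reaction energy of 12.1 kcal/mol between the path's two minima, where the products lie together as an ion pair. One initial conformer stands behind the barrier.

Now the two bonds, and GFN2-xTB provided the bond orders, of Wiberg's kind. The optimised product has an N6-C1 separation of 1.51 Å at the end of the path. For the forming bond the computation finds an N6-C1 bond order of 0.37 at the saddle point, alongside N6-C1 at 1.97 Å at the saddle. The guess of 2.03 Å for N6-C1 ended up 0.06 Å too long. On the bromine side, the optimised geometry has C1-Br3 of length 1.95 Å at the reactant end of the path. The computed saddle point gives a C1-Br3 bond order of 0.50 in the transition structure, alongside C1-Br3 at 2.54 Å at the saddle. The forecast of 2.55 Å for C1-Br3 lay 0.01 Å too long. The potential imitates ωB97M-V in def2-TZVPD. The uphill reaction energy belongs to the gas phase. A polar solvent stabilises the ammonium and bromide ions, and there such a ring closure runs downhill.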